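Exam question: following the reaction `COC(=O)[C:4](C#N)=[N+:3]=[N-:6].COC(=O)O[CH:8]=[CH2:9]>>COC(=O)O[C@@H:8]1[N:6]=[N:3][C@@:4](C#N)(C(=O)OC)[CH2:9]1` along its computed path, which bonds change, where does the transition state lie, and how high is it?

At the reactant end stand two molecules. The first is the diazo compound `COC(=O)[C:4](C#N)=[N+:3]=[N-:6]`. Its C4 carries an ester group and a cyano group and is double-bonded to N3, and N3 is double-bonded to the terminal N6; N3 bears the positive formal charge and N6 the negative one. The second is the alkene `COC(=O)O[CH:8]=[CH2:9]`, in which C8 carries the oxygen of a methyl carbonate group and is double-bonded to the methylene end C9.

As drawn, from left to right, this step is a 1,3-dipolar cycloaddition of a diazo compound to an alkene.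

The product `COC(=O)O[C@@H:8]1[N:6]=[N:3][C@@:4](C#N)(C(=O)OC)[CH2:9]1` holds a ring of five atoms, running C8, N6, N3, C4, C9 and back to C8. The diazo compound supplies C4, N3 and N6 to this ring, and the alkene supplies C8 and C9. Two bonds form: C4-C9 joins C4 to the methylene end, and N6-C8 joins the terminal nitrogen to the carbon bearing the carbonate oxygen. C4-N3 drops to a single bond, and C9-C8 drops to a single bond. N3 and N6 carry no formal charge in the ring. C4 keeps its ester and cyano groups, and C8 keeps its carbonate oxygen.

Throughout this answer, the level is B3LYP-D3(BJ)/def2-SVP in the gas phase, the energies are given in electronic energy and a barrier is counted from the complex of the two partners, unless something else is named. Likewise, the charges are IAO charges and the bond orders are of Wiberg's kind, in the IAO basis.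

The atoms to watch are C4 with C9, and N6 with C8. In the calculation, 2% of the way along the stretch of the path in which the bonds change, the electronic energy at B3LYP-D3(BJ)/def2-SVP in the gas phase lies 11.1 kcal/mol above the complex of the two partners; C4-C9 measures 2.62 Å (bond order 0.05), N6-C8 measures 2.52 Å (0.06).

Where does the transition state lie? The transition state is reached at 42% of the stretch of the path in which the bonds change. Is that early or late? Early or late is judged here by the bond orders: on average the two forming bonds have come 38% of their way at the transition state (early under 40%, late over 60%), which makes it early; the place on the way, in per cent of the stretch, is a second measure. And how high is it? Computed, the climb comes to a barrier of 23.4 kcal/mol at B3LYP-D3(BJ)/def2-SVP in the gas phase, in electronic energy, above the complex of the two partners. Beside it stands a barrier of 26.1 kcal/mol at ωB97M-V/def2-TZVP//B3LYP-D3(BJ)/def2-SVP in the gas phase, in electronic energy, above the complex of the two partners.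

Beyond the transition state, the bonds to read are again C4-C9 and N6-C8. Along the computed path, 73% of the way along the stretch of the path in which the bonds change, the electronic energy at B3LYP-D3(BJ)/def2-SVP in the gas phase lies 9.9 kcal/mol above the complex of the two partners; C4-C9 measures 1.86 Å (bond order 0.77), N6-C8 measures 1.84 Å (0.72). The path goes on beyond the point at 73% of that stretch: the energy there is still 27.7 kcal/mol above the minimum at the product end of the path. The step carries a -17.8 kcal/mol reaction energy at B3LYP-D3(BJ)/def2-SVP in the gas phase, in electronic energy, between the minima at the two ends of the path.

Do C4-C9 and N6-C8 change together, or one after the other? Along the path N6-C8 and C4-C9 change together. At what point has each bond made half of its change? C4-C9 has made half of its change by 51% of the stretch of the path in which the bonds change, and N6-C8 has made half of its change by 51% of that stretch. B3LYP-D3(BJ)/def2-SVP puts this step's reaction energy too high: on the same geometries ωB97M-V/def2-TZVP gives -25.8 kcal/mol.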